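Notes to self on this one. The forecaster could see the two structures, the bonds that change, the level, the medium and what was asked. It had no number of the calculation to lean on, and neither do I until the forecast is told.

The reaction as drawn is `Clc1ccccc1[N:7]=[N+:6]=[N-:1].C[C:4]#[C:9]c1ccoc1>>C[c:4]1[n:1][n:6][n:7](-c2ccccc2Cl)[c:9]1-c1ccoc1`. As drawn, from left to right, this step is a 1,3-dipolar cycloaddition of an azide to an alkyne. Partner A is `[N-:1]=[N+:6]=[N:7]c1ccccc1Cl`, which bears N1, N6 and N7, and partner B is `C[C:4]#[C:9]c1ccoc1`, which bears C4 and C9.

Reading the drawing: N7 carries the chlorophenyl ring, N6 is the middle nitrogen and N1 the terminal one. C4 carries the methyl group and C9 carries the furan ring. Two bonds form, N7-C9 and N1-C4. The product has a five-membered ring with three nitrogens and two carbons in it.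

Now the forecast, starting with the height of the climb. The forecaster reasoned that nothing on either partner would strongly activate the addition. It reasoned that the two substituents on the alkyne would raise the cost of distorting it. The forecaster concluded that the barrier above the complex of the two partners should reflect both points.

Then the lengths. The forecaster mistook the terminal nitrogen N1 for the more nucleophilic end, which in an azide is the substituted nitrogen, here N7. It expected N1-C4 to be the shorter forming bond, with only a small methyl group on C4. It expected N7-C9 to be the longer one, with the chlorophenyl ring and the furan ring meeting at that end.

Then the look of the transition state. The forecaster reasoned that both forming bonds would still stand well outside final bond lengths and that the alkyne would be only partly bent. It concluded that the transition state should be early.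

Now to the computed path, and its overall form comes before any detail. The path runs in one stage.

What do the forming bonds look like at the saddle point? The optimised structure has an N7-C9 distance of 2.30 Å at the transition state. The forecast of 2.30 Å for N7-C9 came out exactly right, which counts as a hit.

The other new bond shows an N1-C4 distance of 2.07 Å. The forecast of 2.15 Å for N1-C4 came out 0.08 Å too long, which counts as a hit.

For scale, the product end of the path has an N7-C9 distance of 1.37 Å at the product end of the path and an N1-C4 distance of 1.36 Å.

Next, how far have the bonds come? Charges are IAO charges and bond orders are Wiberg bond orders in the IAO basis, at B3LYP-D3(BJ)/def2-SVP. The saddle point carries an N7-C9 bond order of 0.21 at the transition state and an N1-C4 bond order of 0.35. Next to them, the bonds within each partner carry an N6-N1 bond order of 2.10 and a C9-C4 bond order of 2.40. In terms of progress, N7-C9 has made 18% of its change in bond order, and N1-C4 has made 26% of its change in bond order. On average the two forming bonds stand at 22% of their change in bond order. Charge moves between the partners as well: partner A has taken up 0.06 e of charge at the transition state, and partner B has given up 0.06 e of charge at the transition state. The blind forecast that the transition state would be early holds: the transition state is early.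

Now the energy. The setting, unless another is named: electronic energy, M06-2X/def2-TZVP//B3LYP-D3(BJ)/def2-SVP, the gas phase, with a barrier measured from the complex of the two partners. Each partner has to pay for its shape at the saddle point, and the electronic distortion energy of partner A at B3LYP-D3(BJ)/def2-SVP in the gas phase, 19.6 kcal/mol, is larger than that of partner B, 10.0 kcal/mol. Against that bill stands an electronic interaction energy of -16.8 kcal/mol between the two distorted partners at the transition state at B3LYP-D3(BJ)/def2-SVP in the gas phase. Over the whole path the calculation gives a -58.9 kcal/mol reaction energy in electronic energy between the minima at the two ends of the path at M06-2X/def2-TZVP//B3LYP-D3(BJ)/def2-SVP in the gas phase.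

Last question: how high is the climb? The computed path has a barrier that comes to 29.7 kcal/mol in electronic energy above the complex of the two partners at M06-2X/def2-TZVP//B3LYP-D3(BJ)/def2-SVP in the gas phase. The blind forecast of 26.0 kcal/mol for the barrier in electronic energy above the complex of the two partners at M06-2X/def2-TZVP//B3LYP-D3(BJ)/def2-SVP in the gas phase came out 3.7 kcal/mol too low.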